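I start with what is drawn. The two molecules are `C=[C:8]=[CH2:2]` and `C[CH2:7][CH3:4]`. In the first, C8 is the middle carbon, doubly bonded to a methylene group on either side; C2 is one of these methylene ends. In the second, C7 is the middle carbon. It bears H7 and a methyl group, and it is joined to C4, a methyl carbon that bears H4.

Now the products, `C=[CH:8][CH3:2]` and `C[CH:7]=[CH2:4]`. I go through the bonds. C7-H7 breaks. C4-H4 breaks. C8-H7 forms. C2-H4 forms. C7-C4 rises to a double bond. C2-C8 drops to a single bond. Two hydrogens pass from one molecule to the other, and both sides end as the same molecule.

I count the reacting atoms: C2, C8, H7, C7, C4, H4. At the saddle point they form a ring of six atoms. Good, the step is clear.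

The saddle point and the minima were optimised at B3LYP-D3(BJ)/def2-SVP. Every other level is a single point on those structures. How high is the barrier at the geometry's own level? What do the other levels give for it?

One convention before any energy: barriers are counted from the separated molecules; unless something else is named they are given in electronic energy, in the gas phase, at B3LYP-D3(BJ)/def2-SVP.

For the climb to the saddle point I take all three levels in one go: keeping the structures of the saddle point and of the minima on both sides as B3LYP-D3(BJ)/def2-SVP gave them, the barrier in electronic energy above the separated molecules in the gas phase is 41.9 kcal/mol at B3LYP-D3(BJ)/def2-SVP, 46.9 kcal/mol at B3LYP/def2-SVP and 50.5 kcal/mol at M06-2X/def2-TZVP.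

Next I take away the dispersion term and keep everything else. Here at B3LYP-D3(BJ)/def2-SVP, in electronic energy, the D3(BJ) dispersion term lowers the barrier, counted from the separated molecules, by 4.9 kcal/mol.

Then the remaining level. In the calculation, set against B3LYP-D3(BJ)/def2-SVP, M06-2X/def2-TZVP//B3LYP-D3(BJ)/def2-SVP raises the barrier, counted from the separated molecules, by 8.6 kcal/mol, both in electronic energy in the gas phase.

What about the reaction energy? The geometry's own level has a reaction energy in electronic energy between the separate, relaxed molecules of the two sides at B3LYP-D3(BJ)/def2-SVP in the gas phase that comes to -9.4 kcal/mol.

Leaving out the dispersion term, I find a reaction energy in electronic energy between the separate, relaxed molecules of the two sides at B3LYP/def2-SVP//B3LYP-D3(BJ)/def2-SVP in the gas phase that comes to -9.3 kcal/mol.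

The last single point yields a reaction energy in electronic energy between the separate, relaxed molecules of the two sides at M06-2X/def2-TZVP//B3LYP-D3(BJ)/def2-SVP in the gas phase that comes to -9.1 kcal/mol.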